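How far have the two new bonds come by the time these two molecules reach their transition state? We put the step on the board: `c1ccc([C:9]#[N+:6][S-:4])cc1.Fc1cccc([CH:8]=[CH2:7])c1>>Fc1cccc([C@@H:8]2[S:4][N:6]=[C:9](c3ccccc3)[CH2:7]2)c1`. The step drawn here, read from left to right, is a 1,3-dipolar cycloaddition of a nitrile sulfide to an alkene. Partner A is `[S-:4][N+:6]#[C:9]c1ccccc1`, which bears S4, N6 and C9, and partner B is `[CH2:7]=[CH:8]c1cccc(F)c1`, which bears C7 and C8.

We start with the left side. In partner A, S4 carries the formal negative charge and N6 the formal positive charge, N6 is triply bonded to C9, and C9 bears the phenyl ring. In partner B, C7 is the methylene end of the double bond, and C8 bears the ring with the fluorine. On the right we draw a five-membered ring of S4, N6, C9, C7 and C8.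

Two bonds form: C9-C7 and S4-C8. C7-C8 drops to a single bond. C9-N6 is drawn triple on the left and double on the right. That leaves us three questions. Which partner gives electrons to the other? How long are the new contacts at the transition state, and what is their bond order there? And how high is the barrier?

We take the electrons next. The calculation places the HOMO of partner A at -5.7 eV at B3LYP-D3(BJ)/def2-SVP and the LUMO of partner A at -1.9 eV at B3LYP-D3(BJ)/def2-SVP. For the other molecule we write the HOMO of partner B at -6.5 eV at B3LYP-D3(BJ)/def2-SVP and the LUMO of partner B at -1.3 eV at B3LYP-D3(BJ)/def2-SVP. Now we cross the pairs: the gap from the HOMO of partner A to the LUMO of partner B at B3LYP-D3(BJ)/def2-SVP, 4.4 eV, and the gap from the HOMO of partner B to the LUMO of partner A at B3LYP-D3(BJ)/def2-SVP, 4.5 eV, are about the same. We need a scale for the charges and for the progress of each bond, and here bond orders are Wiberg bond orders in the IAO basis and charges are IAO charges, at B3LYP-D3(BJ)/def2-SVP. The saddle point carries a net charge of 0.02 e on partner A at the transition state and a net charge of -0.02 e on partner B at the transition state.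

Now the geometry. The optimised saddle point has lengths of 2.23 Å for C9-C7 and 2.86 Å for S4-C8 at the transition state. The ring of the product has C9-C7 at 1.52 Å at the product end of the path and S4-C8 at 1.88 Å. Turning to the bond orders, we read a bond order of 0.29 for C9-C7 at the transition state and a bond order of 0.20 for S4-C8. The two drawn multiple bonds stand at a bond order of 2.11 for C9-N6 and a bond order of 1.61 for C7-C8. As a share of the whole change, C9-C7 stands at 29% of its change in bond order, and S4-C8 stands at 21% of its change in bond order. The two forming bonds have made 25% of their change in bond order on average, and the transition state is early. Along the way from reactants to ring, the path runs in one stage.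

What remains is the height of the climb. Unless something else is named, an energy here is an electronic energy at M06-2X/def2-TZVP on geometries from B3LYP-D3(BJ)/def2-SVP in the gas phase and a barrier is counted from the separated molecules. The calculation gives a 9.4 kcal/mol barrier in electronic energy above the separated molecules at M06-2X/def2-TZVP//B3LYP-D3(BJ)/def2-SVP in the gas phase. The step ends with a reaction energy that comes to -44.1 kcal/mol in electronic energy between the separate, relaxed molecules of the two sides at M06-2X/def2-TZVP//B3LYP-D3(BJ)/def2-SVP in the gas phase.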